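`[CH2:9]=[N+:1]=[N-:3].CCO[C:5](C)=[CH2:6]`

Two bonds have to form here, C9-C5 and N3-C6, and nothing breaks outright, in `[CH2:9]=[N+:1]=[N-:3].CCO[C:5](C)=[CH2:6]>>CCO[C@:5]1(C)[CH2:9][N:1]=[N:3][CH2:6]1`. As drawn, from left to right, this step is a 1,3-dipolar cycloaddition of a diazo compound to an alkene. On the left stands diazomethane, `[CH2:9]=[N+:1]=[N-:3]`: C9 is a methylene carbon doubly bonded to N1, N1 carries a formal plus charge and is doubly bonded to N3, and N3 carries a formal minus charge. Its partner, `[CH2:6]=[C:5](C)OCC`, is an alkene whose C5 bears an ethoxy group and a methyl group, and whose C6 is a methylene end. On the right stands `CCO[C:5]1(C)[CH2:9][N:1]=[N:3][CH2:6]1`, an uncharged ring of five atoms, running C5, C9, N1, N3, C6, with a nitrogen-nitrogen double bond. C9-N1 drops to a single bond. C5-C6 drops to a single bond. In the ring, C5 has four neighbours: the ethoxy oxygen, the methyl carbon, C9 and C6. All energies are electronic energies in the gas phase; the geometries come from B3LYP-D3(BJ)/def2-SVP and stay the same at both levels; each reaction energy is taken between the separate, relaxed molecules of the two sides. The reaction energy of this step is -26.5 kcal/mol at B3LYP-D3(BJ)/def2-SVP, -22.5 kcal/mol at B3LYP-D3(BJ)/def2-TZVP; that is a shift of +4.0 kcal/mol. For this class (719 counted steps), the same change of level shifts the reaction energy by +4.7 kcal/mol in the median, by +3.8 kcal/mol to +6.3 kcal/mol in eight of ten; this step is among those counted and lies inside that span. Given a further step of the class, add 4.7 kcal/mol to its reaction energy at B3LYP-D3(BJ)/def2-SVP to estimate the one at B3LYP-D3(BJ)/def2-TZVP, give or take 1.6 kcal/mol, that span's farthest reach from its median; the margin is on the shift between the two levels alone, not on how accurate either level is. On this step: -26.5 kcal/mol plus 4.7 kcal/mol gives -21.8 kcal/mol; the calculation at B3LYP-D3(BJ)/def2-TZVP has -22.5 kcal/mol, 0.7 kcal/mol away, inside the margin. On the same geometries the more reliable ωB97M-V/def2-TZVP gives this step a reaction energy of -32.4 kcal/mol.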